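The bonds to be made and broken stand in the labelled reaction `C/[N+:8]([CH2-:1])=[CH:9]\C#N.C[Si](C)(C)[C:2]#[CH:3]>>C[Si](C)(C)[C:2]1=[CH:3][C@@H:9](C#N)[N:8](C)[CH2:1]1`. As drawn, from left to right, this step is a 1,3-dipolar cycloaddition of an azomethine ylide to an alkyne. Two bonds form, C9-C3 and C1-C2, and no bond breaks. The ylide `[CH2-:1]/[N+:8](C)=[CH:9]/C#N` is a chain of three atoms, C1, N8 and C9, with the nitrogen in the centre. C1 is a methylene end that bears two hydrogens and the formal negative charge. N8 bears the formal positive charge and a methyl group; it is joined to C1 by a single bond as drawn and to C9 by a double bond. C9 bears one hydrogen and the cyano group. The alkyne `[CH:3]#[C:2][Si](C)(C)C` offers the two carbons C2 and C3. C2 bears the trimethylsilyl group, and C3 bears one hydrogen. The labels pair the ends of the two partners: the methylene carbon C1 bonds to the silylated carbon C2, and the cyano-bearing carbon C9 bonds to the hydrogen-bearing carbon C3. C3-C2 goes from a triple bond to a double bond as drawn, and N8-C9 from a double bond to a single bond. The product `C[N:8]1[CH2:1][C:2]([Si](C)(C)C)=[CH:3][C@H:9]1C#N` holds a new five-membered ring of C1, C2, C3, C9 and N8, and it carries no formal charges. The silyl group now stands on a ring double bond, N8 is a neutral ring nitrogen with its methyl group, and C9 is a stereocentre, drawn as one configuration. The geometries come from B3LYP-D3(BJ)/def2-SVP; the barriers, electronic energies in the gas phase, count from the complex of the two partners. From the separated molecules this step's barrier at M06-2X/def2-TZVP reads 0.7 kcal/mol; they first bind to a complex 5.5 kcal/mol below them, and from that complex the barriers here are counted. From M06-2X/def2-TZVP to ωB97M-V/def2-TZVP this step's barrier goes from 6.2 kcal/mol to 6.1 kcal/mol: by -0.1 kcal/mol. In its class, 137 steps computed alike, the same change comes to -0.5 kcal/mol in the median and to between -0.9 kcal/mol and -0.2 kcal/mol in eight of ten: this step lies over the upper end of that span. A next step of this class computed alike: its barrier at M06-2X/def2-TZVP plus the class's median, give or take 0.4 kcal/mol, is what to expect at ωB97M-V/def2-TZVP: it held in eight of ten or more of these steps. For this step too the sum came within the allowance: 5.7 kcal/mol, 0.4 kcal/mol from its barrier at ωB97M-V/def2-TZVP; that allowance is the span's longer side: a step can lie beyond the nearer end of the span and within the allowance; with nothing added the two barriers lie 0.1 kcal/mol apart; this step is one of the 137 steps counted.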